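`N#CC[C:9](CC#N)=[S+:7][O-:6].c1coc(C[C:2]#[CH:5])n1`

The ring of atoms in which the bonds change runs C9, S7, O6, C5, C2 and closes back on C9, and two molecules supply its atoms: `N#CC[C:9](CC#N)=[S+:7][O-:6].c1coc(C[C:2]#[CH:5])n1>>N#CC[C:9]1(CC#N)[S:7][O:6][CH:5]=[C:2]1Cc1ncco1`. As drawn, from left to right, this step is a 1,3-dipolar cycloaddition of a sulfine (a thiocarbonyl oxide) to an alkyne.

On the left, `N#CC[C:9](CC#N)=[S+:7][O-:6]` is the sulfine. Its C9 is joined to S7 by a double bond, S7 carries a formal plus charge and O6 a formal minus charge. C9 bears two identical cyanomethyl groups, each a methylene with a cyano group at its end. The partner, `[CH:5]#[C:2]Cc1ncco1`, is a terminal alkyne. Its end carbon, C5, carries the hydrogen. Its inner carbon, C2, carries a methylene group that ties it to an oxazole ring, at the ring carbon between oxygen and nitrogen.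

The right side is a single molecule, `N#CC[C:9]1(CC#N)[S:7][O:6][CH:5]=[C:2]1Cc1ncco1`. Two bonds form, and each is new between the two partners. C9-C2 joins the carbon end of the sulfine to the substituted alkyne carbon. O6-C5 joins the oxygen end to the alkyne carbon that bears the hydrogen. C9-S7 drops to a single bond, and C2-C5 drops to a double bond. No bond breaks as drawn. The formal charges on S7 and O6 are gone on the product side. C9 ends as a carbon with four single bonds and no hydrogen, and O6 ends on an alkene carbon.

The class is one in which two molecules become one; both reaction energies are taken between the separate, relaxed molecules of the two sides, the reactant side's energy being taken off the product side's; everything here is at B3LYP-D3(BJ)/def2-SVP in the gas phase, the geometries and harmonic frequencies too; each species counts as an ideal gas at 1 atm, 298.15 K. This step has an electronic reaction energy of -68.1 kcal/mol; in free energy it stands at -48.9 kcal/mol: a correction of +19.2 kcal/mol. Two molecules end as one, so free motion has turned into vibration: the entropy term alone comes to +15.8 kcal/mol; beside the entropy term stands +3.4 kcal/mol of zero-point energy and thermal enthalpy. Leaving the class aside and counting all 22,021 computed steps in which two molecules become one, none larger than 28 non-hydrogen atoms, the corrections have their median at +18.1 kcal/mol; +16.1 kcal/mol to +19.7 kcal/mol holds four in five; so a step of no known class is estimated by its electronic reaction energy plus 18.1 kcal/mol, with 2.0 kcal/mol as the margin. That margin comes from the classes counted, most of them cycloadditions, and does not hold for every class: many steps that join two molecules add only about 15 kcal/mol. For the 679 steps counted in this class alone the correction has a median of +17.8 kcal/mol and spans +16.3 kcal/mol to +19.2 kcal/mol in four cases of five; this step lies at the upper end of that range. With the class known, add 17.8 kcal/mol to a further step's electronic reaction energy to get the one in free energy, with a margin of 1.5 kcal/mol, that range's farthest reach from its median; neither margin says how accurate a reaction energy is at this level: each measures the spread of the correction. Worked on this step, the rule by the count of molecules gives -50.0 kcal/mol; computed: -48.9 kcal/mol; 1.1 kcal/mol apart, inside the count's margin of 2.0 kcal/mol. By the class's rule the estimate is -68.1 kcal/mol plus 17.8 kcal/mol, or -50.3 kcal/mol: a gap of 1.4 kcal/mol to the computed -48.9 kcal/mol, inside that rule's margin of 1.5 kcal/mol; of the two the rule by the count of molecules lands nearer. The def2-SVP basis is too small for the bonds of oxidised sulfur. B3LYP-D3(BJ)/def2-SVP puts this step's electronic reaction energy too low: on the same geometries ωB97M-V/def2-TZVP gives -56.0 kcal/mol.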